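`C[C:4](N)=[O:2].C=[CH:1][O:7]C`

Student: What happens in this step, and how high is its barrier at each of the levels that were applied to it?

Tutor: Begin with the ring in which the bonds change. At the saddle point the reacting atoms C1, O2, C4 and O7 form a ring of four atoms. To see where these atoms come from, look at the two molecules. The amide `C[C:4](N)=[O:2]` holds the carbonyl pair C4 and O2. The vinyl ether `C=[CH:1][O:7]C` holds C1 and the methoxy oxygen O7. Two bonds form and one breaks. O7-C4 forms, and that places the methoxy group on the former carbonyl carbon. C1-O2 forms, and that ties the vinyl group to the former carbonyl oxygen. C1-O7 breaks. C4-O2 drops to a single bond. What results is `C=[CH:1][O:2][C:4](C)(N)[O:7]C`, in which C4 carries a methyl group, an amino group and two oxygen atoms.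

The saddle point and the minima on both sides of it were optimised at B3LYP-D3(BJ)/def2-SVP; the other two levels are single points on those structures. What does going to each of them do to the barrier, and how high is the barrier at each?

One convention is needed here: energies are given in electronic energy at B3LYP-D3(BJ)/def2-SVP in the gas phase, unless something else is named, and a barrier is counted from the separated molecules.

Now the shifts. Set against B3LYP-D3(BJ)/def2-SVP, M06-2X/def2-TZVP//B3LYP-D3(BJ)/def2-SVP raises the barrier, counted from the separated molecules, by 5.6 kcal/mol, both in electronic energy in the gas phase. Set against B3LYP-D3(BJ)/def2-SVP, ωB97M-V/def2-TZVP//B3LYP-D3(BJ)/def2-SVP raises the barrier, counted from the separated molecules, by 3.1 kcal/mol, both in electronic energy in the gas phase.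

As for the heights themselves, in the same order of levels, keeping the structures of the saddle point and of the minima on both sides as B3LYP-D3(BJ)/def2-SVP gave them, the barrier in electronic energy above the separated molecules in the gas phase is 63.9 kcal/mol at B3LYP-D3(BJ)/def2-SVP, 69.5 kcal/mol at M06-2X/def2-TZVP and 67.1 kcal/mol at ωB97M-V/def2-TZVP.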